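The bond to be broken in `CCC[C:5]1=[CH:2][CH2:7][N:8]1C(C)=O>>CCC/[C:5]([CH:2]=[CH2:7])=[N:8]\C(C)=O` is N8-C7, and no bond has to be made between atoms that were apart. N8, C5, C2 and C7 make up the four-membered ring of the reactant, with the acetyl group on N8 and the propyl chain on C5. N8-C5 rises to a double bond, C2-C7 rises to a double bond, and C5-C2 drops to a single bond. As drawn, from left to right, this step is a ring opening of N-acyl-2-azetines to N-acyl-1-azadienes.

Two questions are open. How high does the saddle point of this step stand above the reactant, and how far does that number differ from one level to the next? And where does the product lie against the reactant at each level?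

Here the level is B3LYP-D3(BJ)/def2-SVP in the gas phase, energies are told in electronic energy and a barrier is measured from the reactant at its lowest located minimum, save where something else is named. The saddle point and the minima on both sides were optimised at B3LYP-D3(BJ)/def2-SVP, and every other level named here is a single point on those geometries. For this step the calculation finds a barrier of 35.5 kcal/mol in electronic energy above the reactant at its lowest located minimum at B3LYP-D3(BJ)/def2-SVP in the gas phase. Between the two ends of the path it places a -7.9 kcal/mol reaction energy in electronic energy between the reactant and the product, each at its lowest located minimum at B3LYP-D3(BJ)/def2-SVP in the gas phase.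

The first single point keeps the basis set and differs in the dispersion term. There the step costs a barrier of 35.2 kcal/mol in electronic energy above the reactant at its lowest located minimum at B3LYP/def2-SVP//B3LYP-D3(BJ)/def2-SVP in the gas phase. The two ends of the path come with a -7.4 kcal/mol reaction energy in electronic energy between the reactant and the product, each at its lowest located minimum at B3LYP/def2-SVP//B3LYP-D3(BJ)/def2-SVP in the gas phase. Going from B3LYP-D3(BJ)/def2-SVP to B3LYP/def2-SVP//B3LYP-D3(BJ)/def2-SVP, in electronic energy in the gas phase, moves the barrier, counted from the reactant at its lowest located minimum, by 0.3 kcal/mol: the two values count as about the same.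

Now the basis set changes, with the dispersion term kept. This single point returns a barrier of 33.7 kcal/mol in electronic energy above the reactant at its lowest located minimum at B3LYP-D3(BJ)/6-31G(d)//B3LYP-D3(BJ)/def2-SVP in the gas phase. For the two ends it has a -9.3 kcal/mol reaction energy in electronic energy between the reactant and the product, each at its lowest located minimum at B3LYP-D3(BJ)/6-31G(d)//B3LYP-D3(BJ)/def2-SVP in the gas phase. Going from B3LYP-D3(BJ)/def2-SVP to B3LYP-D3(BJ)/6-31G(d)//B3LYP-D3(BJ)/def2-SVP, in electronic energy in the gas phase, lowers the barrier, counted from the reactant at its lowest located minimum, by 1.8 kcal/mol.

The same basis set with the dispersion term left out is the next single point. Its saddle point stands at a barrier of 33.4 kcal/mol in electronic energy above the reactant at its lowest located minimum at B3LYP/6-31G(d)//B3LYP-D3(BJ)/def2-SVP in the gas phase. The product end comes with a -8.9 kcal/mol reaction energy in electronic energy between the reactant and the product, each at its lowest located minimum at B3LYP/6-31G(d)//B3LYP-D3(BJ)/def2-SVP in the gas phase. Going from B3LYP-D3(BJ)/def2-SVP to B3LYP/6-31G(d)//B3LYP-D3(BJ)/def2-SVP, in electronic energy in the gas phase, lowers the barrier, counted from the reactant at its lowest located minimum, by 2.1 kcal/mol.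

A third basis set comes next, again with the dispersion term. On the same geometries the step now costs a barrier of 33.1 kcal/mol in electronic energy above the reactant at its lowest located minimum at B3LYP-D3(BJ)/def2-TZVP//B3LYP-D3(BJ)/def2-SVP in the gas phase. The two ends of the path carry a -10.6 kcal/mol reaction energy in electronic energy between the reactant and the product, each at its lowest located minimum at B3LYP-D3(BJ)/def2-TZVP//B3LYP-D3(BJ)/def2-SVP in the gas phase. Going from B3LYP-D3(BJ)/def2-SVP to B3LYP-D3(BJ)/def2-TZVP//B3LYP-D3(BJ)/def2-SVP, in electronic energy in the gas phase, lowers the barrier, counted from the reactant at its lowest located minimum, by 2.4 kcal/mol.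

The last single point changes the functional and the basis set at once. The saddle point of the ring opening stands there at a barrier of 39.1 kcal/mol in electronic energy above the reactant at its lowest located minimum at M06-2X/6-311+G(d,p)//B3LYP-D3(BJ)/def2-SVP in the gas phase. The ends of the path come with a -7.1 kcal/mol reaction energy in electronic energy between the reactant and the product, each at its lowest located minimum at M06-2X/6-311+G(d,p)//B3LYP-D3(BJ)/def2-SVP in the gas phase. Going from B3LYP-D3(BJ)/def2-SVP to M06-2X/6-311+G(d,p)//B3LYP-D3(BJ)/def2-SVP, in electronic energy in the gas phase, raises the barrier, counted from the reactant at its lowest located minimum, by 3.6 kcal/mol.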